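The frontier orbital energies of the two reacting molecules are what has to be known at the start: which one can give electrons to the other? Partner A is `[CH2-:4][N+:7]#[C:2]C(F)F`, which bears C2, C4 and N7, and partner B is `[N:3]#[C:9]c1cc(F)cc(F)c1`, which bears N3 and C9. For partner A the calculation places the HOMO of partner A at -6.3 eV at B3LYP-D3(BJ)/def2-SVP and the LUMO of partner A at -1.1 eV at B3LYP-D3(BJ)/def2-SVP. Partner B has the HOMO of partner B at -7.7 eV at B3LYP-D3(BJ)/def2-SVP and the LUMO of partner B at -2.1 eV at B3LYP-D3(BJ)/def2-SVP. Which direction of electron flow has the narrower gap? The gap from the HOMO of partner A to the LUMO of partner B at B3LYP-D3(BJ)/def2-SVP, 4.2 eV, is smaller than the gap from the HOMO of partner B to the LUMO of partner A at B3LYP-D3(BJ)/def2-SVP, 6.7 eV. A gap says nothing yet about electrons that actually move, and that question has to wait for the saddle point.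

The step as drawn runs `FC(F)[C:2]#[N+:7][CH2-:4].Fc1cc(F)cc([C:9]#[N:3])c1>>Fc1cc(F)cc([C:9]2=[N:3][CH2:4][N:7]=[C:2]2C(F)F)c1`. The step drawn here, read from left to right, is a 1,3-dipolar cycloaddition of a nitrile ylide to a cyano group. C2 bears the difluoromethyl group, C4 is the methylene end, and N7 stands between them. C9 is the cyano carbon on the difluorophenyl ring, and N3 is its nitrogen. Two bonds have to form: C2-C9 and C4-N3. The product carries a five-membered ring. Do both new bonds grow in the same stretch of the path, or does one wait for the other? And how far have they come at the saddle point?

The bond orders are of Wiberg's kind, in the IAO basis and the charges are IAO charges, at B3LYP-D3(BJ)/def2-SVP. The optimised saddle point, with a single imaginary frequency of 298i cm-1, has lengths of 2.32 Å for C2-C9 and 2.32 Å for C4-N3 at the transition state. The product has C2-C9 at 1.50 Å at the product end of the path and C4-N3 at 1.44 Å. What do these distances mean in terms of bonding? The saddle point holds a bond order of 0.25 for C2-C9 at the transition state and a bond order of 0.22 for C4-N3. The two forming bonds have made 22% of their change in bond order on average, and this is an early transition state. Is one of the two bonds ahead? At the transition state, C2-C9 and C4-N3 are about equally far along. Along the path C4-N3 and C2-C9 change together. And the bonds already present in the partners? Here the same structure has a bond order of 2.58 for C9-N3 at the transition state and a bond order of 1.54 for C4-N7.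

Now the question left open by the orbitals: which way has charge gone by this point? Partner A has given up 0.14 e of charge at the transition state, and partner B has taken up 0.14 e of charge at the transition state.

What remains to be known is the height of the climb to this structure. Unless something else is named, an energy here is a free energy (harmonic, 1 atm) at ωB97M-V/def2-TZVP on geometries from B3LYP-D3(BJ)/def2-SVP in the gas phase and a barrier is counted from the complex of the two partners. The calculation gives a 17.1 kcal/mol barrier at ωB97M-V/def2-TZVP//B3LYP-D3(BJ)/def2-SVP in the gas phase, in free energy (harmonic, 1 atm), above the complex of the two partners. Where does the step end? The path arrives at the ring with a reaction energy of -50.8 kcal/mol at ωB97M-V/def2-TZVP//B3LYP-D3(BJ)/def2-SVP in the gas phase, in free energy (harmonic, 1 atm), between the minima at the two ends of the path.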